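`[CH:9]#[N+:7][O-:5].CC(=O)[C:3]1=[CH:6]CCCC1>>CC(=O)[C@@:3]12CCCC[C@@H:6]1[CH:9]=[N:7][O:5]2`

`[CH:9]#[N+:7][O-:5].CC(=O)O[C:3]1=[CH:6]CCCC1>>CC(=O)O[C@@:3]12CCCC[C@@H:6]1[CH:9]=[N:7][O:5]2`

The two reactions shown share their class: either one, taken from left to right as drawn, is a 1,3-dipolar cycloaddition of a nitrile oxide to an alkene.

The one change between the two structures is the group on C3: the acetyl member carries an acetyl group, bonded through its carbonyl carbon, and the acetoxy member carries an acetoxy group, bonded through the singly bonded oxygen of its ester unit. On the left-hand side of each reaction stand two molecules. One is the same in both reactions: the nitrile oxide, in which C9 bears a hydrogen and is triply bonded to N7, N7 has a positive formal charge, and O5, bonded to N7, has a negative one. The other is a six-membered carbon ring with a double bond between C3 and C6, and C6 bears a hydrogen. On the right-hand side stands one molecule with no formal charges. In both reactions two bonds form, C9-C6 and O5-C3, and they close a five-membered ring of C3, C6, C9, N7 and O5, fused to the six-membered ring at C3 and C6. C6-C3 drops to a single bond, and C9-N7 drops to a double bond. The changed group sits directly on C3, an atom whose bonds change: on the left-hand side on a doubly bonded ring carbon, on the right-hand side on the fusion carbon that also holds O5.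

Lower means more negative or less positive, and a lower member is named only where the two differ by more than 1.0 kcal/mol; the reaction energies compared come from the single level B3LYP-D3(BJ)/def2-SVP, for the gas phase; a reaction energy is, for both members, the difference between the separate, relaxed molecules of the two sides, left-hand side subtracted from right-hand side; the four numbers rest on the structures optimised at B3LYP-D3(BJ)/def2-SVP, on which the harmonic frequencies are computed at the same level; free energy is meant at 298.15 K, with each molecule as an ideal gas at 1 atm; both reactions join two molecules into one; the entropy lost with the free motion of two molecules enters only the free energy, with a plus sign.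

The acetyl member has a reaction energy of -40.0 kcal/mol in electronic energy, the acetoxy member one of -46.7 kcal/mol; the two differ by 6.7 kcal/mol, with the acetoxy member the lower.

Taken in free energy, the reaction energy is -22.9 kcal/mol in the acetyl member's case and -28.8 kcal/mol in the acetoxy member's; the difference comes to 5.9 kcal/mol, and the lower value belongs to the acetoxy member.

The acetoxy member's reaction energy less the acetyl member's equals the energy of an exchange on paper, in which the acetoxy member's reaction runs forwards and the acetyl member's backwards.

From electronic energy to free energy, +17.1 kcal/mol is the shift of the acetyl member's reaction energy and +17.9 kcal/mol that of the acetoxy member's; the difference was -6.7 kcal/mol and becomes -5.9 kcal/mol: a change of 0.8 kcal/mol.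

For 865 pairs from 961 reactions of the class, by size, reaction energies shift by 17.2 kcal/mol in the median and differences change by 0.5 kcal/mol; eight in ten differences change by no more than 1.0 kcal/mol; a lower member is named in electronic energy in 624 pairs; in free energy that member stays lower in 553, gives way in none, and the call is too close in 71; this pair was itself counted.

For a pair of the class that was not counted, the difference in electronic energy is kept as the estimate in free energy, with 1.0 kcal/mol either way covering eight cases out of ten; of the 624 ranked pairs the ranking survives in 553; single reaction energies are shifted at least twice as much, 17.2 kcal/mol against 0.5 kcal/mol in the median; the counts compare one setting with the other and give no verdict on the harmonic treatment.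

The rule, applied to this pair, misses by 0.8 kcal/mol, within the 1.0 kcal/mol allowed; in electronic energy as in free energy, the lower reaction energy belongs to the acetoxy member.

How often such an estimate holds was counted on some computed cases of the class; for further cases it may hold less often.

With the geometries unchanged, a better level, ωB97M-V/def2-TZVP, gives electronic reaction energies of -47.6 kcal/mol for the acetyl member and -54.1 kcal/mol for the acetoxy member.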